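`CC(=O)/[CH:4]=[N+:3](/C)[O-:8].C[C:6](C)=[CH:9]OC(F)(F)F`

On the one partner, C4 carries an acetyl group and a hydrogen, and it is doubly bonded to N3, which bears a methyl group and a formal positive charge; O8, on N3, bears the formal negative charge. On the other partner, C6 carries two methyl groups, while C9 carries a hydrogen and a trifluoromethoxy group. The reaction as drawn is `CC(=O)/[CH:4]=[N+:3](/C)[O-:8].C[C:6](C)=[CH:9]OC(F)(F)F>>CC(=O)[C@@H:4]1[N:3](C)[O:8][C@@H:9](OC(F)(F)F)[C:6]1(C)C`.

As drawn, from left to right, this step is a 1,3-dipolar cycloaddition of a nitrone to an alkene.

C4-C6 and O8-C9 form, and C4-N3 and C6-C9 each drop to a single bond. The drawn product holds a ring of five atoms: C4, N3, O8, C9 and C6. The saddle point between these structures is endo, with the acetyl carbonyl group s-trans to the reacting C4-N3 double bond. How high is it? And which number deserves the name of the barrier, once the kind of energy is allowed to vary?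

Unless something else is named, an energy here is an electronic energy at ωB97M-V/def2-TZVP on geometries from B3LYP-D3(BJ)/def2-SVP in the gas phase and a barrier is counted from the separated molecules. On that footing the step carries a barrier of 17.9 kcal/mol above the separated molecules, in electronic energy at ωB97M-V/def2-TZVP//B3LYP-D3(BJ)/def2-SVP in the gas phase.

With zero-point energy included, the calculation places the saddle point at a barrier of 19.2 kcal/mol above the separated molecules, in electronic energy with zero-point energy at ωB97M-V/def2-TZVP//B3LYP-D3(BJ)/def2-SVP in the gas phase. Enthalpy comes next, with a barrier of 18.5 kcal/mol above the separated molecules, in enthalpy at ωB97M-V/def2-TZVP//B3LYP-D3(BJ)/def2-SVP in the gas phase. The step in free energy shows a barrier of 34.0 kcal/mol above the separated molecules, in free energy (harmonic, 1 atm) at ωB97M-V/def2-TZVP//B3LYP-D3(BJ)/def2-SVP in the gas phase. The shift that belongs to this last kind can be stated directly: going from electronic energy to free energy (harmonic, 1 atm) at B3LYP-D3(BJ)/def2-SVP in the gas phase raises the barrier, counted from the separated molecules, by 16.1 kcal/mol.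

The treatment of low modes after Grimme gives each vibration an entropy between that of a harmonic oscillator and that of a free rotor, closer to the rotor the softer the vibration, and it leaves zero-point energy and enthalpy harmonic. With this treatment the saddle point stands at a barrier of 34.1 kcal/mol above the separated molecules, in free energy (low modes after Grimme, 1 atm) at ωB97M-V/def2-TZVP//B3LYP-D3(BJ)/def2-SVP in the gas phase.

The standard state is the remaining choice. For the harmonic treatment the calculation yields a barrier of 32.1 kcal/mol above the separated molecules, in free energy (harmonic, 1 M) at ωB97M-V/def2-TZVP//B3LYP-D3(BJ)/def2-SVP in the gas phase. For the treatment of low modes it yields a barrier of 32.2 kcal/mol above the separated molecules, in free energy (low modes after Grimme, 1 M) at ωB97M-V/def2-TZVP//B3LYP-D3(BJ)/def2-SVP in the gas phase.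

Where does the step lead? The path has a -20.0 kcal/mol reaction energy between the minima at the two ends of the path, in electronic energy at B3LYP-D3(BJ)/def2-SVP in the gas phase. The same path has a -29.4 kcal/mol reaction energy between the minima at the two ends of the path, in electronic energy at ωB97M-V/def2-TZVP//B3LYP-D3(BJ)/def2-SVP in the gas phase.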